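In the reaction as drawn, `C[Si](C)(C)/[CH:4]=[CH:5]\[CH:6]=[CH2:1].FC(F)[CH:2]=[O:3]>>C[Si](C)(C)[C@@H:4]1[CH:5]=[CH:6][CH2:1][C@H:2](C(F)F)[O:3]1`, the trimethylsilyl group sits on C4, one end of the four-carbon chain C4, C5, C6, C1, while C1 is a bare methylene end. The difluoromethyl group sits on C2, the carbonyl carbon of the aldehyde, and O3 carries nothing else. As drawn, from left to right, this step is a hetero-Diels-Alder reaction of a diene with a heterodienophile. C1-C2 and C4-O3 form. C6-C5 rises to a double bond, while C2-O3, C1-C6 and C5-C4 each drop to a single bond. The product as drawn holds a six-membered ring with one oxygen atom.

The forecaster reasoned that the difluoromethyl group would lower the carbonyl antibonding orbital and make the aldehyde a good partner for the diene. The forecaster thought carbonyl partners poorer than alkenes even with that activation. For the energy of the whole step, the forecaster reasoned that two pi bonds would give way to two new single bonds. The forecaster expected less energy to be released than in all-carbon cycloadditions because the carbonyl pi bond would be strong.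

The level is ωB97M-V/def2-TZVP//B3LYP-D3(BJ)/def2-SVP in the gas phase, the energies are given in electronic energy and a barrier is counted from the separated molecules, unless something else is named. The exo transition state, whose reacting atoms form a ring of six atoms, carries a barrier that comes to 22.2 kcal/mol above the separated molecules, in electronic energy at ωB97M-V/def2-TZVP//B3LYP-D3(BJ)/def2-SVP in the gas phase. The blind forecast of 25.0 kcal/mol for the barrier in electronic energy above the separated molecules at ωB97M-V/def2-TZVP//B3LYP-D3(BJ)/def2-SVP in the gas phase proved 2.8 kcal/mol too high.

This quantity depends on the method applied to the fixed structures. On the geometries optimised at B3LYP-D3(BJ)/def2-SVP, the saddle point's and those of the minima on both sides, the barrier in electronic energy above the separated molecules in the gas phase comes to 13.2 kcal/mol at B3LYP-D3(BJ)/def2-SVP, 12.7 kcal/mol at B3LYP-D3(BJ)/6-31G(d), 20.1 kcal/mol at B3LYP-D3(BJ)/def2-TZVP, 24.4 kcal/mol at ωB97X-D/def2-TZVP and 22.2 kcal/mol at ωB97M-V/def2-TZVP. Three of these values can be set against the first. With the functional kept, set against B3LYP-D3(BJ)/def2-SVP, B3LYP-D3(BJ)/6-31G(d)//B3LYP-D3(BJ)/def2-SVP moves the barrier, counted from the separated molecules, by 0.5 kcal/mol: the two values count as about the same; both barriers are in electronic energy in the gas phase. With the basis set changed once more, set against B3LYP-D3(BJ)/def2-SVP, B3LYP-D3(BJ)/def2-TZVP//B3LYP-D3(BJ)/def2-SVP raises the barrier, counted from the separated molecules, by 6.9 kcal/mol; both barriers are in electronic energy in the gas phase. With the functional changed as well, set against B3LYP-D3(BJ)/def2-SVP, ωB97X-D/def2-TZVP//B3LYP-D3(BJ)/def2-SVP raises the barrier, counted from the separated molecules, by 11.2 kcal/mol; both barriers are in electronic energy in the gas phase.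

Solvent enters last, through two continuum models in each of two media. The barrier, counted from the separated molecules, moves by 0.8 kcal/mol on the way from the gas phase into a conductor-like polarizable continuum model of toluene, at B3LYP-D3(BJ)/def2-SVP, in electronic energy: the two values count as about the same; the barrier, counted from the separated molecules, moves by 0.3 kcal/mol on the way from the gas phase into the SMD (solvation model based on density) continuum model of toluene, at B3LYP-D3(BJ)/def2-SVP, in electronic energy: the two values count as about the same. The barrier, counted from the separated molecules, rises by 1.3 kcal/mol on the way from the gas phase into a conductor-like polarizable continuum model of acetonitrile, at B3LYP-D3(BJ)/def2-SVP, in electronic energy; the barrier, counted from the separated molecules, moves by 0.9 kcal/mol on the way from the gas phase into the SMD (solvation model based on density) continuum model of acetonitrile, at B3LYP-D3(BJ)/def2-SVP, in electronic energy: the two values count as about the same.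

What remains is where the step leads. The step ends with a reaction energy that comes to -34.7 kcal/mol between the minima at the two ends of the path, in electronic energy at ωB97M-V/def2-TZVP//B3LYP-D3(BJ)/def2-SVP in the gas phase. The path also has a reaction energy that comes to -32.3 kcal/mol between the minima at the two ends of the path, in electronic energy at B3LYP-D3(BJ)/def2-SVP in the gas phase. The step also has a reaction energy that comes to -33.9 kcal/mol between the separate, relaxed molecules of the two sides, in electronic energy at ωB97M-V/def2-TZVP//B3LYP-D3(BJ)/def2-SVP in the gas phase. The blind forecast of -18.0 kcal/mol for the reaction energy in electronic energy between the separate, relaxed molecules of the two sides at ωB97M-V/def2-TZVP//B3LYP-D3(BJ)/def2-SVP in the gas phase proved 15.9 kcal/mol too high.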